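You have `C[CH:5](NCC(N)O)[OH:3]>>C[C:5](NCC(N)O)=[O:3].[H][H]` in front of you, and the place to begin is what sits on the reacting atoms: C5 carries a methyl group, a secondary amine nitrogen, the hydrogen H5 and the hydroxyl oxygen O3, and O3 carries H3. A hydrogen-hydrogen bond forms, a carbon-hydrogen bond breaks, a hydrogen-oxygen bond breaks and a carbon-oxygen single bond becomes a double bond: this step and the other members of its class, steps that start from one molecule, taken from two public data sets and computed anew, share this pattern of bonds. The class takes in which changing bonds share an atom and leaves out all else in a structure; in size the members go up to 9 non-hydrogen atoms.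

What is the starting molecule? It is one open chain, `C[CH:5]([OH:3])NCC(N)O`, and C5 is one of two carbons in it that each bear a nitrogen and a hydroxyl group. Go along the chain from the nitrogen on C5 and you reach a methylene group, and beyond it the other such carbon, with its amino group and its hydroxyl group. Which atoms do the work? There are four: C5, O3, H5 and H3. C5-H5 breaks, O3-H3 breaks, and H3-H5 forms, which gives dihydrogen, `[H][H]`. C5-O3 rises to a double bond. At the saddle point, these four reacting atoms form a ring of four atoms. And what is left besides dihydrogen? It is the amide `C[C:5](=[O:3])NCC(N)O`, where C5 now bears a carbonyl oxygen, the methyl group and the nitrogen, and O3 bears no hydrogen.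

Gas phase, electronic energies, barriers from the minimum at the reactant end of the path; the geometries come from B3LYP-D3(BJ)/def2-SVP. -2.9 kcal/mol: by so much this step's barrier moves from M06-2X/def2-TZVP, 63.7 kcal/mol, to ωB97M-V/def2-TZVP, 60.8 kcal/mol. Among the 106 steps of its class computed alike the median move is -1.8 kcal/mol; between -2.7 kcal/mol and -1.4 kcal/mol lie eight of ten: this step lies under the lower end of that span. What carries over to a next step computed alike is the barrier at M06-2X/def2-TZVP plus the class's median, with an allowance of 0.9 kcal/mol, as an estimate of the barrier at ωB97M-V/def2-TZVP: in the class itself that held for eight of ten or more of the steps. Taken as it is, this step's barrier at M06-2X/def2-TZVP misses the one at ωB97M-V/def2-TZVP by 2.9 kcal/mol; the class's median added gives a sum of 61.9 kcal/mol, 1.1 kcal/mol away: outside the allowance. This step is one of the 106 steps counted.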